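The step is drawn as `O=[N+]([O-])c1ccc([N:4]=[N+:2]=[N-:3])cc1.C/[CH:1]=[CH:9]\C=O>>C[C@H:1]1[N:4](c2ccc([N+](=O)[O-])cc2)[N:2]=[N:3][C@H:9]1C=O`. The nitrophenyl ring sits on N4, N2 is the central nitrogen of the azide, and N3 is its far end. On the alkene, the methyl group sits on C1 and the aldehyde group on C9. Two bonds form, N4-C1 and N3-C9, and the product holds a five-membered ring of C1, C9, N3, N2 and N4. C1-C9 drops to a single bond, as does N4-N2. The step drawn here, read from left to right, is a 1,3-dipolar cycloaddition of an azide to an alkene. At the transition state the reacting atoms form a ring of five atoms, and the carbonyl group on C9 is s-cis.

One would expect conjugation of the aldehyde with the alkene to lower the alkene's acceptor orbital and help the barrier. The forecaster reasoned that the methyl group would hinder the approach of the azide. The forecaster reasoned that the alkene would have to give up its conjugation and that the azide would have to bend. The forecaster concluded that the barrier should exceed that of a plain terminal alkene. For the overall energy, the forecaster reasoned that two pi bonds would be traded for two sigma bonds. The forecaster expected the lost conjugation and the neighbouring methyl and formyl groups to cost some energy. It expected the step to release energy all the same.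

For the energies that now enter, unless the sentence names something else, read every energy as electronic energy at ωB97M-V/def2-TZVP on geometries from B3LYP-D3(BJ)/def2-SVP in the gas phase and every barrier as measured from the separated molecules. The calculation gives a barrier of 16.8 kcal/mol at ωB97M-V/def2-TZVP//B3LYP-D3(BJ)/def2-SVP in the gas phase, in electronic energy, above the separated molecules. The blind forecast of 19.0 kcal/mol for the barrier in electronic energy above the separated molecules at ωB97M-V/def2-TZVP//B3LYP-D3(BJ)/def2-SVP in the gas phase lies 2.2 kcal/mol over the calculated value.

A second starting point is the complex that the two molecules form. From there the climb comes to a barrier of 23.0 kcal/mol at ωB97M-V/def2-TZVP//B3LYP-D3(BJ)/def2-SVP in the gas phase, in electronic energy, above the complex of the two partners. Counted from the complex of the two partners the barrier in electronic energy at B3LYP-D3(BJ)/def2-SVP in the gas phase is 7.7 kcal/mol higher than counted from the separated molecules. One caution: in a basis of this size each partner borrows the other's basis functions once the two are close, which lowers the complex and the transition state by a few kcal/mol against the separated molecules (basis-set superposition).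

The next question is the level of theory. With the saddle point and the minima on both sides kept as optimised at B3LYP-D3(BJ)/def2-SVP, the barrier in electronic energy above the separated molecules in the gas phase comes to 11.2 kcal/mol at B3LYP-D3(BJ)/def2-SVP, 14.7 kcal/mol at B3LYP-D3(BJ)/def2-TZVP, 11.1 kcal/mol at PBE0-D3(BJ)/def2-SVP, 18.8 kcal/mol at ωB97X-D/def2-TZVP and 16.8 kcal/mol at ωB97M-V/def2-TZVP. Each of these can be set against the level of the geometries. With B3LYP-D3(BJ)/def2-SVP as the reference, B3LYP-D3(BJ)/def2-TZVP//B3LYP-D3(BJ)/def2-SVP gives a barrier, counted from the separated molecules, that is 3.5 kcal/mol higher, in electronic energy in the gas phase. Next, with B3LYP-D3(BJ)/def2-SVP as the reference, ωB97X-D/def2-TZVP//B3LYP-D3(BJ)/def2-SVP gives a barrier, counted from the separated molecules, that is 7.6 kcal/mol higher, in electronic energy in the gas phase. Then, with B3LYP-D3(BJ)/def2-SVP as the reference, PBE0-D3(BJ)/def2-SVP//B3LYP-D3(BJ)/def2-SVP moves the barrier, counted from the separated molecules, by no more than 0.1 kcal/mol, in electronic energy in the gas phase: the two values count as about the same.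

Solvent comes last, through two continuum models for each of two solvents. For the first solvent, the barrier, counted from the separated molecules, moves by 0.5 kcal/mol on the way from the gas phase into a conductor-like polarizable continuum model of acetonitrile, at B3LYP-D3(BJ)/def2-SVP, in electronic energy: the two values count as about the same, and the barrier, counted from the separated molecules, moves by 0.7 kcal/mol on the way from the gas phase into the SMD (solvation model based on density) continuum model of acetonitrile, at B3LYP-D3(BJ)/def2-SVP, in electronic energy: the two values count as about the same. For the second, the barrier, counted from the separated molecules, moves by 0.3 kcal/mol on the way from the gas phase into a conductor-like polarizable continuum model of toluene, at B3LYP-D3(BJ)/def2-SVP, in electronic energy: the two values count as about the same, and the barrier, counted from the separated molecules, moves by 0.6 kcal/mol on the way from the gas phase into the SMD (solvation model based on density) continuum model of toluene, at B3LYP-D3(BJ)/def2-SVP, in electronic energy: the two values count as about the same.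

That leaves the place where the step leads. The calculation finds a -28.5 kcal/mol reaction energy at ωB97M-V/def2-TZVP//B3LYP-D3(BJ)/def2-SVP in the gas phase, in electronic energy, between the separate, relaxed molecules of the two sides. The blind forecast of -23.0 kcal/mol for the reaction energy in electronic energy between the separate, relaxed molecules of the two sides at ωB97M-V/def2-TZVP//B3LYP-D3(BJ)/def2-SVP in the gas phase lies 5.5 kcal/mol over the calculated value. The path shows a -22.3 kcal/mol reaction energy at ωB97M-V/def2-TZVP//B3LYP-D3(BJ)/def2-SVP in the gas phase, in electronic energy, between the minima at the two ends of the path. It also shows a -16.1 kcal/mol reaction energy at B3LYP-D3(BJ)/def2-SVP in the gas phase, in electronic energy, between the minima at the two ends of the path.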